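The forecaster could see the structures and which bonds change; it could see no number of the calculation. Those structures come first: `CC(C)/[CH:8]=[S+:7]/[O-:3].CC[C:6]#[C:4]C>>CC[C:6]1=[C:4](C)[O:3][S:7][C@H:8]1C(C)C`. The step drawn here, read from left to right, is a 1,3-dipolar cycloaddition of a sulfine (a thiocarbonyl oxide) to an alkyne. Partner A is `CC(C)/[CH:8]=[S+:7]/[O-:3]`, which bears O3, S7 and C8, and partner B is `C[C:4]#[C:6]CC`, which bears C4 and C6. What can be read off the drawing? The isopropyl group stands on C8, and C8 is bonded to S7, which bears O3. C4 carries the methyl group and C6 the ethyl group. Two bonds form, C8-C6 and O3-C4, and they close a ring of five atoms: O3, S7, C8, C6 and C4. C8-S7 drops to a single bond, and the triple bond C6-C4 is drawn double in the product.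

From that view alone, what should the barrier be? The forecaster reasoned that neither partner had a strongly polarizing substituent, so the frontier orbital match should be poor. It thought the sulfine a less reactive dipole, with a stiff sulfur-oxygen bond and a bent shape. The forecaster inferred its figure for the barrier from these points. And the lengths of the new bonds? The forecaster reasoned that the carbon end of the sulfine had the larger orbital coefficient. It expected C8-C6 to be the stronger bond and the shorter one at the transition state. It thought O3-C4 would be weaker and longer there. And the look of the saddle point? The forecaster concluded that the transition state should sit midway between reactants and product because neither bond would be very advanced.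

Before any energy can be weighed, one convention has to be fixed: barriers are counted from the separated molecules; unless something else is named they are given in enthalpy, in the gas phase, at ωB97M-V/def2-TZVP//B3LYP-D3(BJ)/def2-SVP. Does the path pass through an intermediate, or does one saddle point separate the two sides? The path runs in one stage. What does the whole step yield? The calculation gives a reaction energy in enthalpy between the separate, relaxed molecules of the two sides at ωB97M-V/def2-TZVP//B3LYP-D3(BJ)/def2-SVP in the gas phase that comes to -49.3 kcal/mol. What must be paid to bring the partners into shape, and what comes back from their contact? The 12.5 kcal/mol of electronic energy to distort partner A, the 12.3 kcal/mol of electronic energy to distort partner B and the electronic interaction energy of -12.7 kcal/mol between them add up to the barrier of 12.1 kcal/mol in electronic energy above the separated molecules at B3LYP-D3(BJ)/def2-SVP in the gas phase. How high is the barrier, then, and how much does the answer depend on the method? Keeping the structures of the saddle point and of the minima on both sides as B3LYP-D3(BJ)/def2-SVP gave them, the barrier in enthalpy above the separated molecules in the gas phase is 12.6 kcal/mol at B3LYP-D3(BJ)/def2-SVP, 12.6 kcal/mol at B3LYP-D3(BJ)/6-31G(d), 16.1 kcal/mol at M06-2X/6-31G(d), 25.7 kcal/mol at ωB97X-D/def2-TZVP and 23.1 kcal/mol at ωB97M-V/def2-TZVP. The blind forecast of 27.0 kcal/mol for the barrier in enthalpy above the separated molecules at ωB97M-V/def2-TZVP//B3LYP-D3(BJ)/def2-SVP in the gas phase lies 3.9 kcal/mol over the calculated value.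

Which frontier orbitals face each other across the narrower gap? The gap from the HOMO of partner A to the LUMO of partner B at B3LYP-D3(BJ)/def2-SVP, 7.9 eV, is larger than the gap from the HOMO of partner B to the LUMO of partner A at B3LYP-D3(BJ)/def2-SVP, 4.8 eV.

A sceptic next asks for the geometry of the saddle point. The optimised structure has C8-C6 measuring 2.22 Å at the transition state. The forecast of 2.25 Å for C8-C6 is 0.03 Å longer than the calculated value and counts as a hit. The oxygen end of the dipole shows O3-C4 measuring 2.21 Å. The forecast of 2.45 Å for O3-C4 is 0.24 Å longer than the calculated value. For scale, the path ends with C8-C6 measuring 1.52 Å at the product end of the path and O3-C4 measuring 1.37 Å.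

Lengths alone leave open how much bonding is present, and that needs a defined measure: by bond order is meant the Wiberg bond order in the IAO basis, by charge the IAO charge, at B3LYP-D3(BJ)/def2-SVP. The saddle point has C8-C6 with a bond order of 0.35 at the transition state and O3-C4 with a bond order of 0.27. What remains of the bonds being given up? The same structure keeps C8-S7 with a bond order of 1.33, C6-C4 with a bond order of 2.41 and S7-O3 with a bond order of 1.15. Charge is the next thing to ask about. Partner A has taken up 0.07 e of charge at the transition state, and partner B has given up 0.07 e of charge at the transition state. Where on the path does all this place the saddle point? The two forming bonds have made 30% of their change in bond order on average at the transition state. The blind forecast that the transition state would be central does not hold: the saddle point is early.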